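The bonds to be made and broken can be read off the drawn reaction by their atom labels: `CCC(=O)[C:7](COC/[CH:2]=[CH:4]/[CH:6]=[CH2:1])=[CH2:5]>>CCC(=O)[C@@:7]12COC[C@H:2]1[CH:4]=[CH:6][CH2:1][CH2:5]2`. As drawn, from left to right, this step is an intramolecular Diels-Alder reaction.

Two new bonds have to be made, C1-C5 and C2-C7. Every other change is a shift among bonds that are already there, and no bond between two atoms is lost outright. Along the diene, C1-C6 drops to a single bond and C4-C2 drops to a single bond, while C6-C4 rises to a double bond. On the alkene, C5-C7 drops to a single bond.

Now to what each molecule is. The reactant is one open chain that carries both partners. The diene runs C2, C4, C6, C1, and its double bond between C4 and C2 is drawn trans. C1 is a bare methylene end, and C4 and C6 each carry one hydrogen. The alkene is C7 and C5, with C5 also a bare methylene end.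

The two reacting carbons at the other ends are the substituted ones. C2 carries one hydrogen and a methylene group. C7 carries no hydrogen: it has a methylene group and the carbonyl carbon of an ethyl ketone. The two methylene groups are joined through an ether oxygen, which makes a three-atom link from C2 to C7. The ketone sits directly on C7, and its carbonyl is absent from the bonds that change.

The product is a fused bicycle. The six-membered carbon ring runs C7, C2, C4, C6, C1, C5, and its one remaining double bond lies between C4 and C6. The five-membered ring contains C2, C7, the two methylene groups and the ether oxygen, and the C2-C7 bond is shared by both rings. In the product C7 is a quaternary carbon bonded to four carbons, and C2 keeps its one hydrogen. Both are drawn as stereocentres.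

At B3LYP-D3(BJ)/def2-SVP in the gas phase: electronic energies, counted from the minimum at the reactant end of the path; a bond's progress is the share made of its change in Wiberg bond order between the path's two ends. The barrier comes to 16.7 kcal/mol, the reaction energy to -27.1 kcal/mol. The saddle point has C1-C5 at 2.20 Å (bond order 0.40) and C2-C7 at 2.33 Å (bond order 0.24). At the saddle point the two forming bonds have come 33% of their way on the mean; its class, 166 steps computed alike, has a median of 35%, with eight of ten from 33% to 38%: this step lies at the lower edge of that span, within a point of its end. Halved at the median of their reaction energies, -36.3 kcal/mol, these steps show a median of 34% at the saddle points of the more downhill half and of 37% in the other half: in this class the bonds have come less far at the saddle points of the more downhill steps; this step is of the less downhill half. Its class beside two others computed alike, in the order of their median reaction energies; each gives that median and the median of how far the bonds have come at the saddle points: this step's class, 166 steps: -36.3 kcal/mol, 35%; a hetero-Diels-Alder reaction of a heterodiene with an alkene, 165 steps: -29.0 kcal/mol, 35%; a loss of carbon monoxide from a furan-2,3-dione to an alpha-oxoketene, 158 steps: +18.8 kcal/mol, 69%. On a next step of this step's class allow for 3 points to either side of the class's median: eight of ten or more of its steps lie within that; less far the more downhill that next step is.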